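At the reactant end of the path stands a single molecule, and the step to be tested is `COCC[N+:8]([B-:6](F)(F)[CH2:9][CH:7]=[CH2:3])=[CH2:1]>>COCC[N:8]([B:6](F)F)[CH2:1][CH2:3][CH:7]=[CH2:9]`. Take nothing on trust; read the labels one at a time. On the left, B6 holds two fluorines, N8 and C9. C9 is joined to C7, and C7 carries a double bond to C3. N8 bears the chain that ends in a methoxy group and a double bond to C1, with a formal plus charge on N8 and a formal minus charge on B6. On the right, both formal charges are gone, C1 is bonded to C3, and C9 has become a methylene end on C7.

The drawing therefore demands this much: C3-C1 forms, C9-B6 breaks, C7-C9 rises to a double bond, and C3-C7 and N8-C1 each drop to a single bond. Walk from atom to atom through C1, N8, B6, C9, C7 and C3, and the walk closes on six atoms.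

As drawn, from left to right, this step is a transfer of the allyl group from boron to the imine carbon within the adduct of an allylborane with an imine, over a ring of six, giving an aminoborane.

Heights and distances lie beyond any drawing, and a sceptic wants their basis named. The setting, unless another is named: electronic energy, B3LYP-D3(BJ)/def2-SVP, the gas phase, with a barrier measured from the minimum at the reactant end of the path. By bond order is meant the Wiberg bond order in the IAO basis, by charge the IAO charge.

Now look at C3 and C1, and at C9 and B6. Where along the path does the transition state lie, and what separates these atoms there? 43% of the way along the stretch of the path in which the bonds change, the electronic energy at B3LYP-D3(BJ)/def2-SVP in the gas phase lies 5.9 kcal/mol above the minimum at the reactant end of the path; C3-C1 measures 2.10 Å (bond order 0.43), C9-B6 measures 1.81 Å (0.60). At the transition state the ring of C1, N8, B6, C9, C7 and C3 has the chair shape.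

How high is the climb to that saddle point? The climb comes out as a barrier that comes to 5.9 kcal/mol in electronic energy above the minimum at the reactant end of the path at B3LYP-D3(BJ)/def2-SVP in the gas phase. Beside it stands a barrier that comes to 9.5 kcal/mol in electronic energy above the minimum at the reactant end of the path at ωB97M-V/def2-TZVP//B3LYP-D3(BJ)/def2-SVP in the gas phase.

How far have the bond changes come at that saddle point? Judged by how far the bond changes have come at the transition state, 36% on average (under 40% early, over 60% late), the transition state is early; the per cent of the stretch says where it lies on the way, which is another measure. The path has a single stage.

Stay with the same atoms on the far side of the saddle point. What separates C9 from B6 there, and what has become of C3-C1? 96% of the way along the stretch of the path in which the bonds change, the electronic energy at B3LYP-D3(BJ)/def2-SVP in the gas phase lies 17.0 kcal/mol below the minimum at the reactant end of the path; C3-C1 measures 1.56 Å (bond order 0.96), C9-B6 measures 2.51 Å (0.08). Take care: the point at 96% of that stretch is not the path's end: its energy stands 5.5 kcal/mol above the minimum at the product end of the path. The calculation assigns the step a reaction energy of -22.5 kcal/mol in electronic energy between the minima at the two ends of the path at B3LYP-D3(BJ)/def2-SVP in the gas phase.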